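I start with what is drawn. The reactant is `C[CH2:2][CH2:3][O:8]C(=O)NO`. C3 is the carbon of the propyl chain that carries the ester oxygen O8. On its other side sits the methylene carbon C2, and C2 carries the terminal methyl group. H3 is one of the hydrogens on C3. Beyond O8 come the carbonyl group, the nitrogen and its hydroxyl group. None of those is among the reacting atoms.

Now the products. One is ethane, `C[CH3:2]`. The other is `[H]/[C-:3]=[O+:8]/C(=O)NO`, in which C3 keeps a single hydrogen and O8. I list the changes. C3-C2 breaks. C3-H3 breaks. C2-H3 forms. The reacting atoms C2, C3 and H3 make a ring of three atoms at the transition state. The hydrogen moves from one carbon to its neighbour, and the two carbons part.

What would one expect from the structures alone? The forecaster reasoned that two strong bonds are paid for and only one is won back. It thought that the lone pair on O8 would help the remaining carbon only in part, since that pair is shared with the carbonyl group. The climb should therefore be very costly, though the forecaster expected the oxygen to take something off it. On the sequence, the forecaster pictured the light atom moving first. H3 would leave C3 and bridge toward C2 while the carbon-carbon bond was still intact, and that bond would give way only after the hydrogen had crossed. The forecaster concluded that the path would fall into two stages through a single saddle. It reasoned that such a costly step should have a late transition state.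

Now I walk the path. I need conventions before any number: the level is B3LYP-D3(BJ)/def2-SVP in the gas phase and the energies are given in electronic energy, unless something else is named; a barrier is counted from the minimum at the reactant end of the path. Also, by bond order is meant the Wiberg bond order in the IAO basis, by charge the IAO charge.

I look at the start of the stretch. Where do the three atoms stand there, and what has been paid? In the calculation, at 1% of the stretch of the path in which the bonds change the electronic energy at B3LYP-D3(BJ)/def2-SVP in the gas phase is 43.8 kcal/mol above the minimum at the reactant end of the path, with C2-H3 at 2.19 Å (bond order 0.00), C3-H3 at 1.09 Å (0.93), C3-C2 at 2.02 Å (0.87).

Next I go to the top. What I want to see there is how H3 sits between its two carbons, and how long the carbon-carbon distance is. The computed path shows that at 35% of that stretch the energy is 82.3 kcal/mol, with C2-H3 at 1.37 Å (bond order 0.33), C3-H3 at 1.21 Å (0.60), C3-C2 at 2.23 Å (0.52). This is the saddle: the transition state lies at 35% of the stretch of the path in which the bonds change. The forecast that the carbon-carbon bond would stay intact until the hydrogen had crossed does not hold: here it is already giving way, while H3 is still mainly on C3.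

How do the two bonds to hydrogen compare at that point? C3-H3 and C2-H3 are about equally far along at the transition state.

I commit to the height. The step has a barrier of 82.3 kcal/mol in electronic energy above the minimum at the reactant end of the path at B3LYP-D3(BJ)/def2-SVP in the gas phase. A single point on the same geometry gives a barrier of 87.5 kcal/mol in electronic energy above the minimum at the reactant end of the path at ωB97M-V/def2-TZVP//B3LYP-D3(BJ)/def2-SVP in the gas phase.

Now I settle accounts. For the height, the blind forecast of 85.0 kcal/mol for the barrier in electronic energy above the minimum at the reactant end of the path at B3LYP-D3(BJ)/def2-SVP in the gas phase came out 2.7 kcal/mol too high. The blind forecast that the transition state would be late does not hold: judged by how far the bond changes have come, the transition state is central. Turning to the sequence of the two bonds to H3: the forecast that C3-H3 would change before C2-H3 along the path stays open: the calculation does not settle it. As to the shape of the path, the forecast that the path would run in two stages does not hold: along the path the bonds change in one stage.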